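We stand at the reactant end of the path, before any bond has started to change. The whole step, with labels on the reacting atoms, is drawn as `[OH+]=C([C:8](C(F)(F)F)=[CH2:7])/[CH:1]=[CH:3]/F>>OC1=[CH:1][C@H:3](F)[CH2:7][C+:8]1C(F)(F)F`.

As drawn, from left to right, this step is a Nazarov cyclisation.

What is the molecule at this end? It is the cation `[CH2:7]=[C:8](C(=[OH+])/[CH:1]=[CH:3]/F)C(F)(F)F`, an open chain of five carbons with a protonated carbonyl group at its centre. The formal positive charge stands on oxygen, which carries one hydrogen and is doubly bonded to the central carbon. That central carbon bears no label and joins two arms. In one arm, C8 is double-bonded to C7. In the other, C1 is double-bonded to C3. Read along the chain, the order of the atoms is C7, C8, the central carbon, C1, C3.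

Which groups sit on the reacting atoms? C7 is a methylene end with two hydrogens. C3, the opposite end of the chain, bears one fluorine and one hydrogen. C8 bears the trifluoromethyl group and no hydrogen, and it stands next to the central carbon. C1 bears one hydrogen and stands next to the central carbon on the other side. The fluorine thus sits on one of the two chain ends, and the trifluoromethyl group sits on the atom next to the other chain end.

Which bonds change? The two chain ends are separated by three carbons in the reactant, and C7-C3 forms between them. This is the one new bond of the step, and no bond breaks. C7-C8 drops to a single bond. C1-C3 drops to a single bond.

What stands at the product end? The structure there is the cation `OC1=[CH:1][C@H:3](F)[CH2:7][C+:8]1C(F)(F)F`. Its ring has five members, all of them carbon: the carbon bearing oxygen, C1, C3, C7 and C8. The oxygen is now a hydroxyl group, singly bonded to its ring carbon, and that ring carbon is double-bonded to C1. The formal positive charge stands on C8, which keeps the trifluoromethyl group and lies next to the carbon bearing the hydroxyl group. C7 is a ring methylene between C3 and C8. C3 keeps its fluorine and its hydrogen, and it is now a stereocentre, drawn with one configuration.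

Energies are electronic, at B3LYP-D3(BJ)/def2-SVP in the gas phase, counted from the minimum at the reactant end of the path; how far a bond has come means the share made of its change in Wiberg bond order between the path's two ends. The barrier comes to 20.7 kcal/mol, the reaction energy to +9.8 kcal/mol. At the saddle point C7-C3 measures 2.00 Å (bond order 0.47). There the forming bond has come 48% of its way; in its class, 48 steps computed alike, the median is 43% and eight of ten lie between 32% and 51%: this step lies inside that span. These steps split at their median reaction energy, -4.2 kcal/mol: the half with the lower reaction energies has its saddle points at a median of 36%, the other half at 48%: in this class the bonds have come less far at the saddle points of the steps with the lower reaction energies; this step is of the half with the higher reaction energies. Beside two other classes computed alike, from the most downhill on, each with its median reaction energy and the median of how far the bonds have come at its saddle points: 298 steps of the kind a 1,3-dipolar cycloaddition of an azimine to an alkyne: -50.3 kcal/mol, 30%; 32 steps of the kind a 1,3-shift of boron from carbon to oxygen in an alpha-boryl ketone: -14.0 kcal/mol, 52%; this step's own class, 48 steps: -4.2 kcal/mol, 43%. On a next step of this step's class allow for 11 points to either side of the class's median: eight of ten or more of its steps lie within that; less far the lower that next step's reaction energy.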